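Two bonds have to be made in `CC[C:6]#[N+:5][N-:4]C.CS[C:1]#[C:3]C>>CC[c:6]1[n:5][n:4](C)[c:3](C)[c:1]1SC`: C6-C1 and N4-C3. On the drawing, none has to be broken outright, yet the bonding around these atoms changes as well, so let us go through it atom by atom.

Take one partner, `CC[C:6]#[N+:5][N-:4]C`. C6 carries the ethyl group and is triple-bonded to N5, which bears the formal plus charge. N4 bears the formal minus charge and carries a methyl group. So you have a chain of three atoms, C6, N5 and N4, and the two outer ones are the atoms that must find new partners.

The other partner, `C[C:3]#[C:1]SC`, has its triple bond between C1 and C3. C1 carries the methylthio group and C3 a methyl group. Join C6 to C1 and N4 to C3, and a ring of five atoms closes, running C6, N5, N4, C3, C1. That ring is what you see in `CC[c:6]1[n:5][n:4](C)[c:3](C)[c:1]1SC`: each substituent stays on its atom, the formal charges are gone, and the triple bonds of C6-N5 and C1-C3 have vanished from the drawing.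

As drawn, from left to right, this step is a 1,3-dipolar cycloaddition of a nitrile imine to an alkyne.

Now we walk along the path, and you need two conventions for that. For the energies, unless the sentence names something else, read every energy as electronic energy at B3LYP-D3(BJ)/def2-SVP in the gas phase and every barrier as measured from the complex of the two partners. For the bonds, bond orders are Wiberg bond orders in the IAO basis and charges are IAO charges.

Where does the transition state lie? The transition state is reached at 19% of the stretch of the path in which the bonds change. Look at C6-C1 and N4-C3 there: at 19% of the stretch of the path in which the bonds change, the electronic energy at B3LYP-D3(BJ)/def2-SVP in the gas phase is 8.9 kcal/mol above the complex of the two partners, with C6-C1 at 2.39 Å (bond order 0.19), N4-C3 at 2.39 Å (0.19).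

How high is the climb to that point? It comes to an 8.9 kcal/mol barrier above the complex of the two partners, in electronic energy at B3LYP-D3(BJ)/def2-SVP in the gas phase. Beside it stands a 10.3 kcal/mol barrier above the complex of the two partners, in electronic energy at ωB97M-V/def2-TZVP//B3LYP-D3(BJ)/def2-SVP in the gas phase.

And how far have the two new bonds come at that saddle point? The two forming bonds have made 15% of their change in bond order at the transition state, on average: by that measure (under 40% early, over 60% late) it is early; where it lies on the way, in per cent of the stretch, is another measure. As for the shape of the whole profile, the path has a single stage.

Then look again at C6-C1 and N4-C3: at 74% of the stretch of the path in which the bonds change, the electronic energy at B3LYP-D3(BJ)/def2-SVP in the gas phase is 62.5 kcal/mol below the complex of the two partners, with C6-C1 at 1.57 Å (bond order 1.08), N4-C3 at 1.60 Å (1.00).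

The point at 74% of that stretch is not the path's end: its energy stands 42.8 kcal/mol above the minimum at the product end of the path. The calculation finds a reaction energy that comes to -105.3 kcal/mol between the minima at the two ends of the path, in electronic energy at B3LYP-D3(BJ)/def2-SVP in the gas phase.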